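Begin at the reactant end of the path, where the two molecules stand as drawn: `O=C1CC[N+:4](=[CH2:7])[N-:3]1.C=CC[CH:2]=[CH2:8]>>C=CC[C@@H:2]1[N:3]2C(=O)CC[N:4]2[CH2:7][CH2:8]1`

One molecule is a ring of five atoms: a carbonyl carbon, two methylene carbons and two adjacent nitrogens. N4 carries a formal positive charge and a double bond to the methylene carbon C7, which stands outside the ring. N3 carries a formal negative charge and is bonded to N4 and to the carbonyl carbon. The other molecule is a chain of five carbons with a double bond at each end. Its double bond between C2 and C8 is the one that reacts, and the other three carbons make up the allyl group on C2.

Comparing the two sides of the drawing, two bonds form: C7-C8 and N3-C2. C7-N4 drops to a single bond, and C8-C2 drops to a single bond. The drawn product is a bicycle of two five-membered rings that share a nitrogen-nitrogen bond. In it, C2 is bonded to N3, to C8 and to the allyl group, while C7 is a methylene carbon between N4 and C8. Neither nitrogen carries a formal charge on that side. The carbonyl group and the double bond of the allyl group are drawn alike on both sides.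

The step drawn here, read from left to right, is a 1,3-dipolar cycloaddition of an azomethine imine to an alkene.

The transition state of this path is exo, with allyl as the reference group. What follows is electronic energy at B3LYP-D3(BJ)/def2-SVP in the gas phase, with each barrier counted from the complex of the two partners, wherever nothing else is named. By bond order is meant the Wiberg bond order in the IAO basis.

The atoms to watch are C7, C8, N3 and C2. Where on the path does the transition state lie? Once 43% of the stretch of the path in which the bonds change lies behind, the electronic energy at B3LYP-D3(BJ)/def2-SVP in the gas phase has come to 10.2 kcal/mol above the complex of the two partners; C7-C8 measures 2.19 Å (bond order 0.38), N3-C2 measures 2.31 Å (0.25).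

How high is the climb to that transition state? The calculation finds a barrier that comes to 10.2 kcal/mol above the complex of the two partners, in electronic energy at B3LYP-D3(BJ)/def2-SVP in the gas phase. Beside it stands a barrier that comes to 13.7 kcal/mol above the complex of the two partners, in electronic energy at ωB97M-V/def2-TZVP//B3LYP-D3(BJ)/def2-SVP in the gas phase.

How far have the bond changes come at that transition state? Judged by how far the bond changes have come at the transition state, 32% on average (under 40% early, over 60% late), the transition state is early; the per cent of the stretch says where it lies on the way, which is another measure. The path has a single stage.

What lengths and bond orders do C7-C8 and N3-C2 have on the product side of the transition state? Once 76% of the stretch of the path in which the bonds change lies behind, the electronic energy at B3LYP-D3(BJ)/def2-SVP in the gas phase has come to 7.6 kcal/mol below the complex of the two partners; C7-C8 measures 1.66 Å (bond order 0.90), N3-C2 measures 1.97 Å (0.64).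

The path goes on beyond the point at 76% of that stretch: the energy there is still 29.4 kcal/mol above the minimum at the product end of the path. The step as a whole has a reaction energy of -37.0 kcal/mol between the minima at the two ends of the path, in electronic energy at B3LYP-D3(BJ)/def2-SVP in the gas phase.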